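On the ring of `COC(=O)[c:5]1c(=O)o[cH:1][cH:7][cH:2]1`, a methyl ester group sits on C5, and one ring neighbour of C5 is the lactone carbonyl carbon. C2, the other ring neighbour of C5, bears one hydrogen and no further group. At the other end of the diene, C1 bears one hydrogen and is bonded directly to the ring oxygen, while C7, between C1 and C2, also bears one hydrogen. The ring holds two drawn carbon-carbon double bonds, C5-C2 and C7-C1, joined through the single bond C2-C7, and the four carbons C5, C2, C7 and C1 make up the diene. In the partner `C[C:8]([N+](=O)[O-])=[CH2:4]`, C8 carries both a nitro group and a methyl group, C4 is a methylene end, and C4-C8 is the carbon-carbon double bond. The whole change as drawn is `COC(=O)[c:5]1c(=O)o[cH:1][cH:7][cH:2]1.C[C:8]([N+](=O)[O-])=[CH2:4]>>COC(=O)[C@@:5]12C(=O)O[C@@H:1]([CH:7]=[CH:2]1)[C@@:8](C)([N+](=O)[O-])[CH2:4]2`. The step drawn here, read from left to right, is a Diels-Alder reaction of a 2-pyrone with an alkene.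

Two bonds form, C5-C4 and C1-C8. The ring carbon bearing the ester group joins the methylene end, and the ring carbon bearing the ring oxygen joins the carbon bearing the nitro and methyl groups. No bond breaks outright in the drawing. Within the diene, C5-C2 drops to a single bond, C7-C1 drops to a single bond, and C2-C7 rises to a double bond. In the alkene, C4-C8 drops to a single bond. The product is `COC(=O)[C@@:5]12C(=O)O[C@@H:1]([CH:7]=[CH:2]1)[C@@:8](C)([N+](=O)[O-])[CH2:4]2`. Its C5 has four carbon neighbours: the ester carbon, the lactone carbonyl carbon, C2 and C4. Its C1 is bonded to the ring oxygen, C7, C8 and one hydrogen. Its C8 is bonded to the nitrogen of the nitro group, the methyl carbon, C1 and C4, and C4 retains two hydrogens. The skeleton is bicyclic, with C5 and C1 as bridgeheads linked by three bridges of two atoms each: the lactone carbonyl carbon with the ring oxygen, C2 with C7, and C4 with C8. The methyl ester, the nitro group and the methyl group stay on the atoms that carried them in the reactants.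

A bond's progress is the share made of its change in Wiberg bond order from end to end of the path; the energies, electronic, in the gas phase, at B3LYP-D3(BJ)/def2-SVP, count from the complex of the two partners. 22.4 kcal/mol is the barrier, -15.1 kcal/mol the reaction energy. At the saddle point C5-C4 measures 2.14 Å (bond order 0.43) and C1-C8 measures 2.22 Å (bond order 0.35). At the saddle point the two forming bonds have come 41% of their way on the mean; its class, 181 steps computed alike, has a median of 40%, with eight of ten from 37% to 43%: this step lies inside that span. These steps split at their median reaction energy, -14.4 kcal/mol: the more downhill half has its saddle points at a median of 40%, the other half at 41%: within a point of each other: in this class the two halves do not part; this step is of the more downhill half. Beside two other classes computed alike, from the most downhill on, each with its median reaction energy and the median of how far the bonds have come at its saddle points: a 1,5-electrocyclisation of a C-vinyl azomethine ylide, 104 steps: -41.0 kcal/mol, 31%; this step's class, 181 steps: -14.4 kcal/mol, 40%; a selenoxide syn elimination, 78 steps: -6.5 kcal/mol, 46%. On a next step of this step's class allow for 3 points to either side of the class's median: eight of ten or more of its steps lie within that. B3LYP-D3(BJ)/def2-SVP puts this step's reaction energy too high: on the same geometries ωB97M-V/def2-TZVP gives -24.1 kcal/mol. At ωB97M-V/def2-TZVP the median reaction energy for this step's class would be about -21 kcal/mol in place of -14.4 kcal/mol.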